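`C[C:3]([C:1]#[C:8]N)=[CH2:9].[H][H]`

At the saddle point the reacting atoms form a ring of six: Ha, C9, C3, C1, C8 and Hb. The ring is read off the labelled reaction `C[C:3]([C:1]#[C:8]N)=[CH2:9].[H][H]>>C[C:3](=[C:1]=[CH:8]N)[CH3:9]`. The enyne `C[C:3]([C:1]#[C:8]N)=[CH2:9]` offers a chain of four carbon atoms, from the methylene end C9 through C3 and C1 to C8, the carbon that bears the amino group. Dihydrogen, `[H][H]`, supplies the remaining two members. One hydrogen goes to each end of the chain: C9-Ha forms, C8-Hb forms, and Hb-Ha breaks. Inside the chain the multiple bonds move by one position. C9-C3 drops to a single bond, C3-C1 rises to a double bond, and the triple bond C8-C1 is drawn as a double bond in the product. The result is the allene `C[C:3]([CH3:9])=[C:1]=[CH:8]N`, in which C9 has become a methyl group and C8 carries Hb beside the nitrogen.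

The saddle point and the minima on both sides of it were optimised at B3LYP-D3(BJ)/def2-SVP in the gas phase; every other level is a single point on those structures. Two questions are open. How high is the barrier when the level changes while the structures stay as they are? By how much does each of the other levels move the number away from that of the geometry's own level?

A convention comes before the energies: unless something else is named, an energy here is an electronic energy at B3LYP-D3(BJ)/def2-SVP in the gas phase, and a barrier is counted from the separated molecules. For the geometry's own level the calculation finds a barrier in electronic energy above the separated molecules at B3LYP-D3(BJ)/def2-SVP in the gas phase that comes to 33.6 kcal/mol. The same combination taken apart from its dispersion term yields a barrier in electronic energy above the separated molecules at B3LYP/def2-SVP//B3LYP-D3(BJ)/def2-SVP in the gas phase that comes to 37.3 kcal/mol. Next in the series of names comes a barrier in electronic energy above the separated molecules at M06-2X/def2-TZVP//B3LYP-D3(BJ)/def2-SVP in the gas phase that comes to 42.2 kcal/mol. The fourth level returns a barrier in electronic energy above the separated molecules at ωB97M-V/def2-TZVP//B3LYP-D3(BJ)/def2-SVP in the gas phase that comes to 39.5 kcal/mol.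

The shifts against the geometry's own level come in the same order. For the second level, going from B3LYP-D3(BJ)/def2-SVP to B3LYP/def2-SVP//B3LYP-D3(BJ)/def2-SVP, in electronic energy in the gas phase, raises the barrier, counted from the separated molecules, by 3.7 kcal/mol. For the third, going from B3LYP-D3(BJ)/def2-SVP to M06-2X/def2-TZVP//B3LYP-D3(BJ)/def2-SVP, in electronic energy in the gas phase, raises the barrier, counted from the separated molecules, by 8.5 kcal/mol. For the fourth, going from B3LYP-D3(BJ)/def2-SVP to ωB97M-V/def2-TZVP//B3LYP-D3(BJ)/def2-SVP, in electronic energy in the gas phase, raises the barrier, counted from the separated molecules, by 5.8 kcal/mol.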